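Which bonds change in `[F:7][C:6][F:9].FC(F)(F)[C:4]#[C:5]Oc1ccccc1>>FC(F)(F)[C:4]1=[C:5](Oc2ccccc2)[C:6]1([F:7])[F:9]`, and what barrier does the calculation give for that step? The step drawn here, read from left to right, is an addition of a singlet carbene to an alkyne (a cyclopropene forms). The bonds to be made are C6-C4 and C6-C5; of the bonds drawn in the two reactants, none has to be broken, and C4-C5, the triple bond of the alkyne, drops to a double bond. The carbon that takes part in both new bonds is C6 of difluorocarbene, `[F:7][C:6][F:9]`, a neutral carbon with two neighbours, F7 and F9, and no other substituent. The alkyne is `FC(F)(F)[C:4]#[C:5]Oc1ccccc1`, and its triple bond joins two carbons that carry different groups. C4 bears a trifluoromethyl group, whose carbon holds three fluorine atoms, and C5 bears a phenoxy group, an oxygen that links C5 to a six-membered benzene ring. Neither alkyne carbon carries a hydrogen, and each has two neighbours: the other alkyne carbon and its substituent. None of the species carries a formal charge. What is new in the product, `FC(F)(F)[C:4]1=[C:5](Oc2ccccc2)[C:6]1([F:7])[F:9]`, is the three-membered ring of C4, C5 and C6: C6 now has four single bonds, to C4, C5, F7 and F9, while C4 bears the trifluoromethyl group and C5 the phenoxy group as the two doubly bonded ring carbons. On geometries from B3LYP-D3(BJ)/def2-SVP throughout: electronic energies in the gas phase, with barriers from the separated molecules. +0.9 kcal/mol: by so much this step's barrier moves from M06-2X/def2-TZVP, 8.3 kcal/mol, to ωB97M-V/def2-TZVP, 9.2 kcal/mol. Of its class 112 steps are computed alike: for them that move has a median of +1.6 kcal/mol, and eight of ten lie between +1.0 kcal/mol and +1.9 kcal/mol: this step lies under the lower end of that span. The class's median added to the barrier at M06-2X/def2-TZVP estimates the barrier at ωB97M-V/def2-TZVP for a next step computed alike, 0.6 kcal/mol being the allowance: for eight of ten or more of the counted steps the allowance was enough. With nothing added this step's barriers at M06-2X/def2-TZVP and at ωB97M-V/def2-TZVP lie 0.9 kcal/mol apart; once the median is added the distance is 0.7 kcal/mol (the sum: 9.9 kcal/mol): outside the allowance. This step is one of the 112 steps counted.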